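`c1ccc([N-:4][N+:9]#[CH:7])cc1.C[C:1](C)=[CH2:3]`

Swap one methyl on C1 for a methylsulfonyl group: how far does the barrier move, and which new bond at the transition state looks any different? Reference reaction, the methyl member: `c1ccc([N-:4][N+:9]#[CH:7])cc1.C[C:1](C)=[CH2:3]>>C[C:1]1(C)[CH:7]=[N:9][N:4](c2ccccc2)[CH2:3]1`. The first partner has phenyl on N4, N4 bonded to N9, and N9 triple-bonded to C7. The alkene joins C1 and C3, with two methyl groups on C1. C7-C1 forms and N4-C3 forms, so a five-membered ring closes through C1, C7, N9, N4 and C3.

The methylsulfonyl member keeps the first partner and changes the alkene, to `[CH2:3]=[C:1](C)S(C)(=O)=O`. Sulfur sits directly on C1, one methyl is gone and the other stays. So the change stands on an atom that gains a bond. C3 is its neighbour, a methylene end with nothing new on it.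

Open questions: how much does the barrier change? Does C7-C1, at the changed carbon, look different at the transition state? Does N4-C3, at the neighbouring carbon?

Energies come in now. Energies are given in electronic energy at ωB97M-V/def2-TZVP//B3LYP-D3(BJ)/def2-SVP in the gas phase and a barrier is counted from the separated molecules, unless something else is named. For this swap, from the methyl member to the methylsulfonyl member the barrier in electronic energy above the separated molecules at ωB97M-V/def2-TZVP//B3LYP-D3(BJ)/def2-SVP in the gas phase goes down by 8.2 kcal/mol, from 10.4 kcal/mol to 2.2 kcal/mol. A second look at the same pair: the barrier in electronic energy above the separated molecules at B3LYP-D3(BJ)/def2-SVP in the gas phase for the methyl member, 6.6 kcal/mol, is higher than that for the methylsulfonyl member, -3.3 kcal/mol.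

Now the two transition states, each with a ring of five reacting atoms. By bond order is meant the Wiberg bond order in the IAO basis, at B3LYP-D3(BJ)/def2-SVP. The group stands on C1. The next bond to ask about is C7-C1. The optimised structures have 2.29 Å for C7-C1 and 2.46 Å for N4-C3 at the transition state of the methyl member, and 2.29 Å for C7-C1 and 2.36 Å for N4-C3 at the transition state of the methylsulfonyl member. The two members are about the same in the C7-C1 distance, the share of its change in bond order that C7-C1 has made and the share of its change in bond order that N4-C3 has made, all at the transition state.

Then N4-C3, at the methylene end. N4-C3 at the transition state of the methylsulfonyl member, 2.36 Å, is shorter than that bond at the transition state of the methyl member, 2.46 Å. Inside the methylsulfonyl member, C7-C1 and N4-C3 are about equally far along at the transition state of the methylsulfonyl member. Along the path, the transition state is early in both members. Each member ends at its ring product, and the reaction energy in electronic energy between the separate, relaxed molecules of the two sides at ωB97M-V/def2-TZVP//B3LYP-D3(BJ)/def2-SVP in the gas phase for the methyl member, -66.8 kcal/mol, is higher than that for the methylsulfonyl member, -70.2 kcal/mol.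

And the barrier against the N4-C3 distance at the transition state?

In this pair the lower barrier in electronic energy above the separated molecules at ωB97M-V/def2-TZVP//B3LYP-D3(BJ)/def2-SVP in the gas phase goes with the shorter N4-C3 distance at the transition state.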